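`C[C:1](=[S:4])[O:2][c:8]1ccccc1C(=O)C(F)(F)F>>C[C:1]([S:4][c:8]1ccccc1C(=O)C(F)(F)F)=[O:2]`

`C[C:1](=[S:4])[O:2][c:8]1ccccc1Oc1ccccc1>>C[C:1]([S:4][c:8]1ccccc1Oc1ccccc1)=[O:2]`

As drawn, from left to right, either reaction is a 1,3 shift of an aryl group from oxygen to sulfur in O-aryl thiono compounds.

Both reactions share one core. In each reactant, C1 carries a methyl group, a double bond to S4 and a single bond to O2, and O2 is attached to C8 of a benzene ring. In both reactions C8-S4 forms and C8-O2 breaks. The ring passes from O2 to S4, while C1 keeps its bonds to both of these atoms. O2-C1 rises to a double bond, and C1-S4 drops to a single bond. The two reactants differ in one group, which occupies the ring carbon next to C8; that ring carbon keeps all its drawn bonds. In the trifluoroacetyl member this group is a trifluoroacetyl group: a ketone carbonyl bonded to the ring, with a trifluoromethyl group on the carbonyl carbon. In the phenoxy member it is a phenoxy group: an ether oxygen bonded to the ring, with a second benzene ring on that oxygen. Neither group holds a labelled atom, and each is drawn unchanged from reactant to product. The product of the trifluoroacetyl member is a thioester: C1 carries the methyl group, a double bond to O2 and a single bond to S4, and S4 is attached to C8. The product of the phenoxy member has the same connections, with the phenoxy group on the ring carbon next to C8.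

The geometries come from the gas phase for both media; at 1.0 kcal/mol or less a gap counts as too close to call; the two barriers have the same kind of zero: the reactant at its lowest located minimum; the kind of energy and the level stay the same throughout: electronic energy, at B3LYP-D3(BJ)/def2-SVP. In the gas phase one finds a barrier of 36.8 kcal/mol for the trifluoroacetyl member and of 41.9 kcal/mol for the phenoxy member; the gap is 5.1 kcal/mol, and the lower barrier is the trifluoroacetyl member's. In a conductor-like polarizable continuum model of acetonitrile the calculation gives 36.6 kcal/mol for the trifluoroacetyl member and 42.2 kcal/mol for the phenoxy member: the trifluoroacetyl member has the lower barrier, by 5.6 kcal/mol. From the gas phase to the conductor-like model of acetonitrile the trifluoroacetyl member's barrier moves by -0.2 kcal/mol and the phenoxy member's by +0.3 kcal/mol: the gap (the phenoxy member's barrier less the trifluoroacetyl member's) goes from +5.1 kcal/mol to +5.6 kcal/mol and so moves by 0.5 kcal/mol. With 160 pairs of 145 reactions of this class counted, 0.3 kcal/mol is the median size of a barrier's move and 0.2 kcal/mol that of a gap's; eight of ten gaps move by 0.6 kcal/mol or less; of the 41 pairs with a called gap in the gas phase the order is the same in the conductor-like model of acetonitrile for 31, the other way round for none and too close to call for 10; this pair is one of those counted. With a further pair of the class in view, what the gap is in the gas phase serves as the estimate in the conductor-like model of acetonitrile, and eight of ten stay within 0.6 kcal/mol of that; the barriers themselves move somewhat further: 0.3 kcal/mol in the median against 0.2 kcal/mol, less than twice as far; none of these numbers says how accurate the continuum model is. This pair's own move of the gap, 0.5 kcal/mol, lies within the 0.6 kcal/mol that covers eight cases of ten; and the order stands: the lower barrier is the trifluoroacetyl member's in the gas phase and in the conductor-like model of acetonitrile.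

How often such an estimate holds was counted on some computed cases of the class; for further cases it may hold less often.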